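`O=[C:8]=[CH:6][CH:2](OO)[OH:9]`

Student: How far does the barrier of this hydroxyl shift differ from one level of theory to another?

Tutor: Start with the ring of four atoms that the reacting atoms form at the saddle point: C2, C6, C8 and O9. In the reactant `O=[C:8]=[CH:6][CH:2](OO)[OH:9]`, O9 is the oxygen of a hydroxyl group on C2, the carbon that also bears the hydroperoxy group. C2 is joined to C6, and C6 is joined by a double bond to the ketene carbon C8. In the product `O=[C:8]([OH:9])/[CH:6]=[CH:2]\OO`, O9 stands on C8, which has become the carbon of a carboxylic acid group. Read the bonds one at a time. C8-O9 forms. C2-O9 breaks. C8-C6 drops to a single bond. C2-C6 rises to a double bond. The hydroxyl group thus passes from one end of the three-carbon chain to the other, across C6.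

The saddle point and the minima on both sides of it were optimised at B3LYP-D3(BJ)/def2-SVP; each of the other levels is a single point on those geometries. Before any energy, the convention: barriers are counted from the minimum at the reactant end of the path; unless something else is named they are given in electronic energy, in the gas phase, at B3LYP-D3(BJ)/def2-SVP.

What does leaving out the dispersion term do to the barrier? The answer is that in electronic energy in the gas phase, the change from B3LYP-D3(BJ)/def2-SVP to B3LYP/def2-SVP//B3LYP-D3(BJ)/def2-SVP moves the barrier, counted from the minimum at the reactant end of the path, by 0.7 kcal/mol, which counts as about the same.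

And what does the step to M06-2X/def2-TZVP do? Here, in electronic energy in the gas phase, the change from B3LYP-D3(BJ)/def2-SVP to M06-2X/def2-TZVP//B3LYP-D3(BJ)/def2-SVP raises the barrier, counted from the minimum at the reactant end of the path, by 7.3 kcal/mol.

How high, then, is the barrier at each of the three levels? For this hydroxyl shift, the barrier in electronic energy above the minimum at the reactant end of the path in the gas phase, always with the saddle point and the minima on both sides as optimised at B3LYP-D3(BJ)/def2-SVP, comes to 37.8 kcal/mol at B3LYP-D3(BJ)/def2-SVP, 38.4 kcal/mol at B3LYP/def2-SVP and 45.1 kcal/mol at M06-2X/def2-TZVP.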